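In `C[Si](C)(C)O[CH2:5][C:8][O:2]C>>C[Si](C)(C)O/[CH:5]=[CH:8]\[O:2]C` the bond H5-C8 has to be made and the bond H5-C5 has to be broken. The step drawn here, read from left to right, is a 1,2-shift of hydrogen in a singlet carbene. The reactant is a neutral open-chain molecule, and neither structure contains a ring. Its backbone is the pair of carbon atoms C5 and C8, joined by a single bond as drawn. C8 is the carbene carbon: it has two bonds, one to C5 and one to O2, and it carries no hydrogen. O2 bears a methyl group, so the substituent on C8 is a methoxy group. C5 is a saturated carbon with four neighbours: C8, H5, a second hydrogen, and an unlabelled oxygen. That oxygen links C5 to a silicon atom, and the silicon bears three methyl groups, so the substituent on C5 is a trimethylsilyloxy group. Of the two hydrogens on C5, H5 is the one that changes its partner; the other stays on C5. The three methyl groups on silicon, the silicon-oxygen bond and the methyl group on O2 are drawn identically on both sides, and reactant and product are isomers. In the product, C5-C8 rises to a double bond and the former H5 is bonded to C8. C8 now bears the former H5 and the methoxy group, C5 bears its unnamed hydrogen and the trimethylsilyloxy group, and the two oxygen substituents are drawn cis across the new double bond. Counted from the reactant at its lowest located minimum; in this class one molecule passes through the saddle point; all at B3LYP-D3(BJ)/def2-SVP, geometries and harmonic frequencies too, as an ideal gas at 298.15 K and 1 atm. From electronic to Gibbs free energy a barrier adds three changes: zero-point energy, thermal enthalpy, and entropy times minus the temperature. 14.5 kcal/mol in electronic energy, 12.7 kcal/mol in free energy: a correction of -1.8 kcal/mol. In the 117 reactions counted for this class the median correction is -1.6 kcal/mol, four in five from -2.6 kcal/mol to -0.8 kcal/mol; here it lies inside that range. Taking 1.6 kcal/mol off the electronic barrier of each of these reactions gave the one in free energy to within 1.0 kcal/mol in at least four cases in five: the margin to keep. Here: 14.5 kcal/mol less 1.6 kcal/mol leaves 12.9 kcal/mol, against 12.7 kcal/mol computed: 0.2 kcal/mol apart, inside the margin.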